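The bonds to be made and broken can be read off `COC(OC)c1cc[c:8](-[c:4]2[n:5][o:6][c:9](=O)[o:7]2)cc1>>COC(OC)c1cc[c:8]([N:5]=[C:4]=[O:7])cc1.O=[C:9]=[O:6]`. C8-N5 forms, while C8-C4, N5-O6 and C9-O7 break. The five-membered ring of C4, N5, O6, C9 and O7 opens in this step. The benzene ring, which carries the dimethoxymethyl group at its far end, is attached through C8: on the left C8 is bonded to C4, and on the right it is bonded to N5. C4 keeps N5 and O7 as neighbours, and C4-O7 rises to a double bond. C9 departs with O6 and its carbonyl oxygen as carbon dioxide, and O6-C9 rises to a double bond.

As drawn, from left to right, this step is a loss of carbon dioxide from a dioxazolone to an isocyanate (the Lossen type).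

One molecule goes in and two come out. The saddle point and the minima on both sides were optimised at B3LYP-D3(BJ)/def2-SVP in the gas phase, and every other level here is a single point on those geometries. How high is the barrier at the level of the geometries? What do the other levels give for the same structures? And what happens to the energy of the whole step?

Unless something else is named, an energy here is an electronic energy at B3LYP-D3(BJ)/def2-SVP in the gas phase, and a barrier is counted from the reactant at its lowest located minimum. For this saddle point the calculation finds a 42.1 kcal/mol barrier in electronic energy above the reactant at its lowest located minimum at B3LYP-D3(BJ)/def2-SVP in the gas phase.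

What does B3LYP/6-31G(d) give for it? That single point comes to a 41.3 kcal/mol barrier in electronic energy above the reactant at its lowest located minimum at B3LYP/6-31G(d)//B3LYP-D3(BJ)/def2-SVP in the gas phase. And B3LYP-D3(BJ)/def2-TZVP, on the same geometries? Here the calculation yields a 37.6 kcal/mol barrier in electronic energy above the reactant at its lowest located minimum at B3LYP-D3(BJ)/def2-TZVP//B3LYP-D3(BJ)/def2-SVP in the gas phase. What of PBE0-D3(BJ)/def2-SVP? This single point delivers a 49.5 kcal/mol barrier in electronic energy above the reactant at its lowest located minimum at PBE0-D3(BJ)/def2-SVP//B3LYP-D3(BJ)/def2-SVP in the gas phase.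

Now the two ends of the path, with the isocyanate and carbon dioxide apart from each other. The level of the geometries has a reaction energy of -40.8 kcal/mol in electronic energy between the separate, relaxed molecules of the two sides at B3LYP-D3(BJ)/def2-SVP in the gas phase. The first single point brings a reaction energy of -39.1 kcal/mol in electronic energy between the separate, relaxed molecules of the two sides at B3LYP/6-31G(d)//B3LYP-D3(BJ)/def2-SVP in the gas phase. The second has a reaction energy of -44.6 kcal/mol in electronic energy between the separate, relaxed molecules of the two sides at B3LYP-D3(BJ)/def2-TZVP//B3LYP-D3(BJ)/def2-SVP in the gas phase. The third has a reaction energy of -35.5 kcal/mol in electronic energy between the separate, relaxed molecules of the two sides at PBE0-D3(BJ)/def2-SVP//B3LYP-D3(BJ)/def2-SVP in the gas phase.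

How far does each barrier stand from the one at the level of the geometries, and in which direction? Taking the levels in the same order, going from B3LYP-D3(BJ)/def2-SVP to B3LYP/6-31G(d)//B3LYP-D3(BJ)/def2-SVP, in electronic energy in the gas phase, moves the barrier, counted from the reactant at its lowest located minimum, by 0.8 kcal/mol, which counts as about the same. Next, going from B3LYP-D3(BJ)/def2-SVP to B3LYP-D3(BJ)/def2-TZVP//B3LYP-D3(BJ)/def2-SVP, in electronic energy in the gas phase, lowers the barrier, counted from the reactant at its lowest located minimum, by 4.5 kcal/mol. Last, going from B3LYP-D3(BJ)/def2-SVP to PBE0-D3(BJ)/def2-SVP//B3LYP-D3(BJ)/def2-SVP, in electronic energy in the gas phase, raises the barrier, counted from the reactant at its lowest located minimum, by 7.4 kcal/mol. Outside that comparison, ωB97M-V/def2-TZVP, which benchmarks usually find more accurate, gives this step a barrier of 44.9 kcal/mol and a reaction energy of -37.8 kcal/mol on the same geometries.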